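What could the forecaster see? It had the structures, the bonds that change, the level and the medium. It had no number from the calculation. I start from the same place, with the drawing.

`CC[C:2](/[CH:6]=[N:8]/c1ccc(C(=O)OC)cc1)=[N+:4]=[N-:7]>>CC[c:2]1[cH:6][n:8](-c2ccc(C(=O)OC)cc2)[n:7][n:4]1`

The step drawn here, read from left to right, is a ring closure of an alpha-diazoimine to a 1,2,3-triazole.

I read the left side atom by atom. C2 carries the ethyl group. C2 is also joined to C6, which carries one hydrogen, and to N4, the middle nitrogen of the diazo group. N7 is the end nitrogen of that group. As drawn, N4 has the plus charge and N7 the minus charge. C6 has a double bond to N8, the imine nitrogen. N8 carries the benzene ring, and the ester group stands para on that ring. So the open chain runs from N8 through C6, C2 and N4 to N7. That makes five atoms. Now the right side. The product is a five-membered ring with three nitrogens and two carbons. One bond forms: N8-N7 closes the ring. Nothing leaves. The ethyl group stays on C2, the aryl group stays on N8, and the hydrogen stays on C6.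

Now the forecast, one link at a time. The forecaster reasoned that the lone pair on N8 would attack N7. It pictured the electrons of the diazo group and of the carbon-nitrogen double bond shifting around into the triazole. The forecaster judged that a high-energy diazo compound turning into that ring should make the step strongly downhill. It concluded that the transition state should therefore be early. The forecaster thought the ethyl group would do little to the barrier. The forecaster argued that the para ester group should pull density away from the lone pair on N8. That should make N8 a weaker nucleophile and should raise the barrier a bit. The forecaster assumed that the ease of forming the ring would still dominate. It expected the forming N8-N7 bond to stay long at the transition state. From all this it guessed a number for the barrier and a number for that distance.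

I turn to the calculation. The level is ωB97M-V/def2-TZVP//B3LYP-D3(BJ)/def2-SVP in the gas phase, the energies are given in enthalpy and a barrier is counted from the minimum at the reactant end of the path, unless something else is named. Over the whole step the calculation gives a reaction energy that comes to -23.5 kcal/mol in enthalpy between the minima at the two ends of the path at ωB97M-V/def2-TZVP//B3LYP-D3(BJ)/def2-SVP in the gas phase. Between those two ends the path has a barrier of 8.3 kcal/mol in enthalpy above the minimum at the reactant end of the path at ωB97M-V/def2-TZVP//B3LYP-D3(BJ)/def2-SVP in the gas phase. The blind forecast of 13.0 kcal/mol for the barrier in enthalpy above the minimum at the reactant end of the path at ωB97M-V/def2-TZVP//B3LYP-D3(BJ)/def2-SVP in the gas phase lies 4.7 kcal/mol over the calculated value.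

Next, the new bond. The optimised ring has N8-N7 measuring 1.35 Å at the product end of the path. Back at the saddle point, the optimised structure has N8-N7 measuring 2.29 Å at the transition state. The forecast of 2.05 Å for N8-N7 is 0.24 Å shorter than the calculated value.

How far have the bonds come? The bond orders are of Wiberg's kind, in the IAO basis and the charges are IAO charges, at B3LYP-D3(BJ)/def2-SVP. The saddle point shows an N8-N7 bond order of 0.30 at the transition state. Along the chain stand a C6-C2 bond order of 1.24, an N8-C6 bond order of 1.62 and an N4-N7 bond order of 2.24. One more look at the new bond. N8-N7 has covered 20% of the way to its product bond order. Now the shape of the whole path. Along the path the bonds change in one stage. The blind forecast that the transition state would be early holds: the transition state is early.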